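On seeing the two structures, the forecaster thought of a four-centre exchange. The drawn reaction is `C[CH3:9].C/C(N)=[N:5]\[CH:4]=O>>C/C(N)=[N:5]/[H].C[CH2:9][CH:4]=O`, and partner A is `C[CH3:9]`, which bears H9 and C9, and partner B is `C/C(N)=[N:5]\[CH:4]=O`, which bears C4 and N5. Four bonds change in it. C9-C4 forms and N5-H9 forms, while C9-H9 breaks and C4-N5 breaks. The four reacting atoms C9, H9, N5 and C4 make up a ring of four atoms at the transition state.

The forecaster reasoned that an exchange of this kind on a plain alkane should be very costly. It reasoned that the carbon-hydrogen bond to be given up would be strong and non-polar, so that the hydrogen would have to migrate with hardly any charge separation to help it. The forecaster argued that C4 would have to accept a new carbon partner and release nitrogen without a nucleophilic push from the alkane. Some relief was expected from the other molecule. The forecaster judged that N5 should take up a hydrogen reasonably well, and that the formyl group should make C4 somewhat electrophilic. The forecaster concluded that the barrier would nevertheless be of the order that such exchanges demand. For the geometry, the forecaster pictured a stretched C9-H9 contact beside a C9-C4 contact that would still be long. The forecaster assumed that the exchange would be close to thermoneutral, since a nitrogen-hydrogen and a carbon-carbon bond would replace a carbon-hydrogen and an amide-like carbon-nitrogen bond. From that balance and from the symmetric look of the four-centre ring, the forecaster inferred that the saddle point should lie about midway along the path.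

The geometry of the saddle point comes before any energy. The carbon-carbon contact is the place to begin, and the optimised structure has a C9-C4 distance of 2.37 Å at the transition state, against a C9-C4 distance of 1.51 Å at the product end of the path. The blind forecast of 2.25 Å for C9-C4 at the transition state is 0.12 Å shorter than the calculated value and counts as a hit. The bond that ethane gives up starts from a C9-H9 distance of 1.10 Å at the reactant end of the path, and the saddle point shows a C9-H9 distance of 1.78 Å at the transition state. On this length, the forecast of 1.45 Å for C9-H9 is 0.33 Å shorter than the calculated value. The hydrogen is then found close to nitrogen, with an N5-H9 distance of 1.09 Å, set beside an N5-H9 distance of 1.03 Å at the product end of the path. The fourth edge of the ring, the link between the formyl carbon and the nitrogen, has a C4-N5 distance of 1.47 Å at the transition state, where the starting complex has a C4-N5 distance of 1.37 Å at the reactant end of the path. The motion across the saddle point belongs to a single imaginary frequency of 932i cm-1, and of the stretching of the four forming and breaking bonds in the imaginary mode, C9-H9 makes up 85%.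

The height of the saddle point is the next question, and it needs a convention: unless something else is named, an energy here is an electronic energy at ωB97M-V/def2-TZVP on geometries from B3LYP-D3(BJ)/def2-SVP in the gas phase, and a barrier is counted from the complex of the two partners. Splitting the climb between the two molecules, the 67.2 kcal/mol of electronic energy to distort partner A, the 10.2 kcal/mol of electronic energy to distort partner B and the electronic interaction energy of -11.5 kcal/mol between them add up to the barrier of 65.9 kcal/mol in electronic energy above the separated molecules at B3LYP-D3(BJ)/def2-SVP in the gas phase. Between its two ends the path has a reaction energy of 7.6 kcal/mol in electronic energy between the minima at the two ends of the path at ωB97M-V/def2-TZVP//B3LYP-D3(BJ)/def2-SVP in the gas phase. At this level and between these minima, the exchange is more uphill than the forecaster's guess of close to thermoneutral. The climb itself comes out as a 77.2 kcal/mol barrier in electronic energy above the complex of the two partners at ωB97M-V/def2-TZVP//B3LYP-D3(BJ)/def2-SVP in the gas phase. The blind forecast of 68.0 kcal/mol for the barrier in electronic energy above the complex of the two partners at ωB97M-V/def2-TZVP//B3LYP-D3(BJ)/def2-SVP in the gas phase lies 9.2 kcal/mol under the calculated value.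

What remains is how far each of the four bonds has come at the saddle point. For this count, the bond orders are of Wiberg's kind, in the IAO basis and the charges are IAO charges, at B3LYP-D3(BJ)/def2-SVP. On the hydrogen side of the ring, C9-H9 stands at 83% of its change in bond order at the transition state, and N5-H9 stands at 74% of its change in bond order. On the side of the heavy atoms, C9-C4 stands at 27% of its change in bond order, and C4-N5 stands at 22% of its change in bond order. Along the whole path, along the path C9-H9 and N5-H9 change together, and along the path C9-C4 changes before C4-N5. The calculation also finds that the path has a single stage, with a synchronicity of 0.65 at the transition state. Over the ring as a whole, on average the four forming and breaking bonds stand at 51% of their change in bond order at the transition state. As to the place of the saddle point on the path, the blind forecast that the transition state would be central holds: the saddle point is central.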